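A: Bonds to make and break, from `CC/[N:9]=[C:1](\C)[CH-:3][N+:8]#[C:7]CC(C)C>>CC[n:9]1[c:1](C)[cH:3][n:8][c:7]1CC(C)C`: C7-N9 forms and none breaks.

B: Which other bonds change in the drawing?

A: C1-N9 drops to a single bond and C3-C1 rises to a double bond. C7-N8 is a triple bond on the left and a double bond on the right, once the ring is drawn with localised bonds. As drawn, from left to right, this step is a ring closure of a C-imidoyl nitrile ylide to an imidazole.

B: What does the product look like?

A: The product ring has five atoms. The ethyl group stands on N9, the methyl group on C1 and the isobutyl group on C7.

B: Where were the structures found, and what is open?

A: The saddle point and the minima on both sides were optimised at B3LYP-D3(BJ)/def2-SVP; the other levels are single points on those geometries. Two questions stand open: how high is the barrier to closing C7-N9, and how far does that number differ from level to level?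

B: Start at the level of the geometries.

A: Unless something else is named, an energy here is an electronic energy at B3LYP-D3(BJ)/def2-SVP in the gas phase and a barrier is counted from the reactant at its lowest located minimum. The calculation gives a barrier of 2.1 kcal/mol in electronic energy above the reactant at its lowest located minimum at B3LYP-D3(BJ)/def2-SVP in the gas phase. The step comes with a -59.3 kcal/mol reaction energy in electronic energy between the reactant and the product, each at its lowest located minimum at B3LYP-D3(BJ)/def2-SVP in the gas phase.

B: And a different functional in the same basis set?

A: The single point there yields a barrier of 2.0 kcal/mol in electronic energy above the reactant at its lowest located minimum at PBE0-D3(BJ)/def2-SVP//B3LYP-D3(BJ)/def2-SVP in the gas phase. Set against B3LYP-D3(BJ)/def2-SVP, PBE0-D3(BJ)/def2-SVP//B3LYP-D3(BJ)/def2-SVP moves the barrier, counted from the reactant at its lowest located minimum, by 0.1 kcal/mol: the two values count as about the same; both barriers are in electronic energy in the gas phase. The step comes out with a -66.7 kcal/mol reaction energy in electronic energy between the reactant and the product, each at its lowest located minimum at PBE0-D3(BJ)/def2-SVP//B3LYP-D3(BJ)/def2-SVP in the gas phase.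

B: And the last level, which changes functional and basis set?

A: That single point has a barrier of 1.6 kcal/mol in electronic energy above the reactant at its lowest located minimum at ωB97X-D/def2-TZVP//B3LYP-D3(BJ)/def2-SVP in the gas phase. Set against B3LYP-D3(BJ)/def2-SVP, ωB97X-D/def2-TZVP//B3LYP-D3(BJ)/def2-SVP moves the barrier, counted from the reactant at its lowest located minimum, by 0.5 kcal/mol: the two values count as about the same; both barriers are in electronic energy in the gas phase. For the whole step it has a -65.5 kcal/mol reaction energy in electronic energy between the reactant and the product, each at its lowest located minimum at ωB97X-D/def2-TZVP//B3LYP-D3(BJ)/def2-SVP in the gas phase.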